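`CC(C)(C)[CH:5]=[C:4]=O.BrC=[C:6]=[O:9]`

Take the bonds that have to be made, C5-C6 and C4-O9, and read them off the reaction as drawn: `CC(C)(C)[CH:5]=[C:4]=O.BrC=[C:6]=[O:9]>>CC(C)(C)[C@H:5]1[C:4](=O)[O:9]/[C:6]1=C/Br`. As drawn, from left to right, this step is a [2+2] cycloaddition of two ketenes to a 4-alkylidene beta-lactone (the diketene type).

What are the two molecules? The one on the left, `CC(C)(C)[CH:5]=[C:4]=O`, is tert-butylketene. Its chain of three atoms runs from C5 through C4 to a terminal oxygen. C5 carries a hydrogen and the tert-butyl group and is double-bonded to C4, and C4 is double-bonded to that oxygen and carries no further group. The other one, `[O:9]=[C:6]=CBr`, is bromoketene. Here C6 is the central carbon of the ketene, double-bonded on one side to O9 and on the other to a carbon that carries a hydrogen and the bromine.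

Which atoms meet? C5 of tert-butylketene bonds to C6 of bromoketene, and C5-C6 forms. O9 of bromoketene bonds to C4 of tert-butylketene, and C4-O9 forms. And what has to be broken? No bond breaks outright. C5-C4 drops to a single bond, and C6-O9 drops to a single bond. The oxygen on C4 keeps its double bond, and so does the carbon that carries the bromine.

What is new in the product, `CC(C)(C)[C@H:5]1[C:4](=O)[O:9]/[C:6]1=C/Br`? It holds a four-membered ring of C5, C4, O9 and C6. O9 is now the ring oxygen of a lactone whose carbonyl carbon is C4. C5 is a stereocentre in the ring, still holding the tert-butyl group and its hydrogen. C6 bears the exocyclic double bond to the bromine-carrying carbon.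

Counted from the separated molecules; in this class two molecules meet at the saddle point; all at B3LYP-D3(BJ)/def2-SVP in the gas phase, the geometries and harmonic frequencies too. Vibrations keep half a quantum each even at absolute zero: the zero-point energy; its change on the way to the saddle point goes into the barrier. A correction of +1.4 kcal/mol leads from 16.7 kcal/mol in electronic energy to 18.1 kcal/mol with zero-point energy. In the 272 reactions counted for this class the median correction is +1.3 kcal/mol, four in five from +0.8 kcal/mol to +1.9 kcal/mol. Among these reactions a correction of +1.3 kcal/mol brought the electronic barrier to the one with zero-point energy, within a margin of 0.6 kcal/mol, in at least four cases in five. Here: 18.0 kcal/mol by the sum, 18.1 kcal/mol by the calculation: 0.1 kcal/mol apart, inside the margin.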